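`O=C(C(F)(F)F)[C@@H:10]1[CH2:3][C@@H:1]2[CH:2]=[CH:5][C@H:9]1[CH:6]=[CH:7]2`

How does the group on C10 change this fragmentation, trifluoroacetyl against propyl?

Let us begin with the drawings. The two reactants, `O=C([C@@H:10]1[CH2:3][C@H:1]2[CH:7]=[CH:6][C@@H:9]1[CH:5]=[CH:2]2)C(F)(F)F` and `CCC[C@H:10]1[CH2:3][C@H:1]2[CH:2]=[CH:5][C@@H:9]1[CH:6]=[CH:7]2`, share one bridged skeleton. Its bridgeheads are C1 and C9, joined on one side by C3 and C10, and on the other two sides by C2-C5 and C6-C7, each drawn as a double bond. The single difference sits on C10: one member has the carbonyl carbon of a trifluoroacetyl group attached there, the other a propyl chain. The two bonds that break are C1-C3 and C9-C10, so the varied group stands directly on an atom of a breaking bond. C10-C3 rises to a double bond. The ring of C1, C2, C5, C9, C6 and C7 leaves as benzene, and the bridge leaves with its group as `C=CC(=O)C(F)(F)F` or `C=CCCC`.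

From the structures alone, the forecaster reasoned that a propyl chain could not conjugate with the developing double bond between C10 and C3. It expected that developing double bond to delocalize into the carbonyl of the trifluoroacetyl group. The forecaster pictured electron density moving from the ring toward the departing fragment. It reasoned that an acceptor on that fragment would help the transition state more than the reactant. The forecaster concluded that the trifluoroacetyl member would have the lower barrier, and it guessed a size for the gap.

Unless something else is named, an energy here is an electronic energy at ωB97M-V/def2-TZVP on geometries from B3LYP-D3(BJ)/def2-SVP in the gas phase, and a barrier is counted from the reactant at its lowest located minimum. The blind forecast that the trifluoroacetyl member would have the lower barrier holds: the barrier in electronic energy above the reactant at its lowest located minimum at ωB97M-V/def2-TZVP//B3LYP-D3(BJ)/def2-SVP in the gas phase for the propyl member, 35.1 kcal/mol, is higher than that for the trifluoroacetyl member, 26.8 kcal/mol. As to the size, the blind forecast of 3.0 kcal/mol for the gap by which the trifluoroacetyl member would lie below the other, both barriers taken in electronic energy above the reactant at its lowest located minimum at ωB97M-V/def2-TZVP//B3LYP-D3(BJ)/def2-SVP in the gas phase, came out 5.3 kcal/mol too small. From one member to the other, the barrier in electronic energy above the reactant at its lowest located minimum at ωB97M-V/def2-TZVP//B3LYP-D3(BJ)/def2-SVP in the gas phase of the propyl member lies 8.3 kcal/mol above that of the trifluoroacetyl member.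

Now take each transition state bond by bond. The bond orders are of Wiberg's kind, in the IAO basis, at B3LYP-D3(BJ)/def2-SVP. Start with C9-C10, the bond at the carbon that carries the group. The share of its change in bond order that C9-C10 has made at the transition state of the trifluoroacetyl member, 66%, is larger than that at the transition state of the propyl member, 51%. The other breaking bond is C1-C3, with C3 joined to C10. The share of its change in bond order that C1-C3 has made at the transition state of the propyl member, 48%, is larger than that at the transition state of the trifluoroacetyl member, 32%. Within each member, at the transition state of the trifluoroacetyl member, C1-C3 is less advanced than C9-C10, and C9-C10 and C1-C3 are about equally far along at the transition state of the propyl member. Then the pair as a whole: the mean share of their change in bond order that the two breaking bonds have made at the transition state of the trifluoroacetyl member, 49%, and that at the transition state of the propyl member, 49%, are about the same.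

How evenly do the bonds change? The synchronicity at the transition state of the propyl member, 0.97, is larger than that at the transition state of the trifluoroacetyl member, 0.65. Where on the path does each saddle point stand? The transition state is central in both members. And where does the step end? The reaction energy in electronic energy between the separate, relaxed molecules of the two sides at ωB97M-V/def2-TZVP//B3LYP-D3(BJ)/def2-SVP in the gas phase for the trifluoroacetyl member, -0.7 kcal/mol, and that for the propyl member, -1.6 kcal/mol, are about the same.

Which bond's share goes along with the barrier in this pair?

In this pair the lower barrier in electronic energy above the reactant at its lowest located minimum at ωB97M-V/def2-TZVP//B3LYP-D3(BJ)/def2-SVP in the gas phase goes with the larger share of its change in bond order that C9-C10 has made at the transition state.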